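Question: for the addition of `[CH2:3]=[N+:8]([O-:5])C1CC1` to `[CH2:6]=[C:9](C#N)C#N`, follow the bond changes along the computed path and state where the transition state lies, in what sequence the new bonds appear and how high the barrier is.

Two bonds have to be made: C3-C6 forms and O5-C9 forms. No bond of the drawn structures is broken outright. C3-N8 drops to a single bond, and C6-C9 drops to a single bond as well. With labels the reaction is `C1CC1[N+:8](=[CH2:3])[O-:5].N#C[C:9](C#N)=[CH2:6]>>N#C[C:9]1(C#N)[O:5][N:8](C2CC2)[CH2:3][CH2:6]1`.

The atoms can be read off the structures. In `C1CC1[N+:8](=[CH2:3])[O-:5]`, C3 is a methylene carbon doubly bonded to N8. N8 carries a formal positive charge and a cyclopropyl group, and it is bonded to O5, which carries a formal negative charge. In `N#C[C:9](C#N)=[CH2:6]`, C6 is a methylene carbon doubly bonded to C9, and C9 carries two cyano groups. The product `N#C[C:9]1(C#N)[CH2:6][CH2:3][N:8](C2CC2)[O:5]1` holds a ring of five atoms, in the sequence C3, C6, C9, O5, N8, and the cyclopropyl group stays on N8. At the transition state the reacting atoms likewise form a ring of five atoms.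

Three things are open. Do the two new bonds appear at the same time or one after the other? Where on the path is the top of the energy profile? How high is it?

Two conventions come before any number. For the bonds, by bond order is meant the Wiberg bond order in the IAO basis. For the energies, what follows is electronic energy at B3LYP-D3(BJ)/def2-SVP in the gas phase wherever nothing else is named, with each barrier counted from the complex of the two partners.

The place to look at on the reactant side of the path is the pair of gaps that must close, the one between the two methylene carbons and the one between the oxygen and the dicyano carbon. In the calculation, 25% into the stretch of the path in which the bonds change, the electronic energy at B3LYP-D3(BJ)/def2-SVP in the gas phase stands at 5.7 kcal/mol above the complex of the two partners; C3-C6 is 2.08 Å long (bond order 0.42), O5-C9 is 2.54 Å long (0.14).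

The top of the profile is the next thing to locate. As computed, the transition state lies at 28% of the stretch of the path in which the bonds change. The geometry there is that of a point of its own: 28% into the stretch of the path in which the bonds change, the electronic energy at B3LYP-D3(BJ)/def2-SVP in the gas phase stands at 5.8 kcal/mol above the complex of the two partners; C3-C6 is 2.02 Å long (bond order 0.48), O5-C9 is 2.53 Å long (0.16). The climb to this point comes out as a 5.8 kcal/mol barrier in electronic energy above the complex of the two partners at B3LYP-D3(BJ)/def2-SVP in the gas phase. A single-point energy on the same geometry gives a 10.3 kcal/mol barrier in electronic energy above the complex of the two partners at ωB97M-V/def2-TZVP//B3LYP-D3(BJ)/def2-SVP in the gas phase.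

Beyond the top, the gap between oxygen and the dicyano carbon remains the thing to watch, beside the carbon-carbon contact. Toward the product end, 75% into the stretch of the path in which the bonds change, the electronic energy at B3LYP-D3(BJ)/def2-SVP in the gas phase stands at 1.5 kcal/mol below the complex of the two partners; C3-C6 is 1.59 Å long (bond order 0.91), O5-C9 is 1.99 Å long (0.46).

What kind of profile is this, and is there a resting place on it? According to the calculation, the path runs in two stages through a single transition state, with no minimum between them.

The question of sequence remains, and the answer is that along the path C3-C6 changes before O5-C9.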